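How high is the barrier when this diazo compound meets this alkyne, and how far have the bonds come at the transition state?

Let us begin with what the forecaster could see and what it could not. It had the two structures, the bonds that change, the level and the medium; it had no number of the calculation at all. Here is the drawing, with labels on the reacting atoms: `COC(=O)[C:7](C)=[N+:6]=[N-:3].c1ccc(C[C:8]#[CH:2])nc1>>COC(=O)[C@:7]1(C)[N:6]=[N:3][CH:2]=[C:8]1Cc1ccccn1`. As drawn, from left to right, this step is a 1,3-dipolar cycloaddition of a diazo compound to an alkyne. Partner A is `COC(=O)[C:7](C)=[N+:6]=[N-:3]`, which bears N3, N6 and C7, and partner B is `[CH:2]#[C:8]Cc1ccccn1`, which bears C2 and C8.

Read the left side slowly. In partner A, C7 carries a methyl group and an ester group, and the chain runs from C7 through N6 to the terminal N3. In partner B, C2 is the terminal alkyne carbon with its hydrogen, and C8 is the internal alkyne carbon, which carries a methylene group linked to a pyridine ring. Now read the right side. C7 is bonded to C8 and N3 is bonded to C2, so two new bonds form, C7-C8 and N3-C2, and a five-membered ring closes from C7, N6, N3, C2 and C8. C7-N6 is drawn double on the left and single on the right, and C8-C2 is drawn triple on the left and double on the right. The ester group and the pyridine ring take no part in the bonds that change.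

With only that in hand, the forecast went like this. From the structures one would expect the ester group to draw electron density from the diazo unit and lower its empty orbital. The forecaster reasoned that the plain terminal alkyne would behave mainly as the electron-giving partner. The forecaster judged that a diazo ester with an unactivated alkyne would react moderately slowly. Bringing two molecules together should add an entropic cost to the barrier. From these two thoughts the forecaster inferred a number for the free energy of activation. The forecaster reasoned that C7-C8 would be the less developed bond, since it would join a fully substituted carbon to the internal alkyne carbon. N3-C2 should be the shorter of the two, with the terminal nitrogen meeting the unsubstituted alkyne carbon. The forecaster judged that both bonds would stand short of product lengths with real overlap, and it concluded that the transition state would be central.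

Now for the calculation, one item at a time. One convention comes in at this point: unless something else is named, barriers are counted from the separated molecules and given in free energy (low modes after Grimme, 1 M), in the gas phase, at ωB97M-V/def2-TZVP//B3LYP-D3(BJ)/def2-SVP. For this step the calculation gives a barrier that comes to 31.8 kcal/mol in free energy (low modes after Grimme, 1 M) above the separated molecules at ωB97M-V/def2-TZVP//B3LYP-D3(BJ)/def2-SVP in the gas phase. The blind forecast of 27.0 kcal/mol for the barrier in free energy (low modes after Grimme, 1 M) above the separated molecules at ωB97M-V/def2-TZVP//B3LYP-D3(BJ)/def2-SVP in the gas phase turned out 4.8 kcal/mol too low. The whole step, from the two molecules to the ring, comes with a -33.6 kcal/mol reaction energy in free energy (low modes after Grimme, 1 M) between the separate, relaxed molecules of the two sides at ωB97M-V/def2-TZVP//B3LYP-D3(BJ)/def2-SVP in the gas phase.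

Next comes the geometry, bond by bond. Take the new carbon-carbon bond: the optimised structure has C7-C8 at 2.31 Å at the transition state. The forecast of 2.38 Å for C7-C8 turned out 0.07 Å too long, which counts as a hit. The nitrogen-carbon bond is the next one to look at, and there the structure has N3-C2 at 2.16 Å. The forecast of 2.22 Å for N3-C2 turned out 0.06 Å too long, which counts as a hit. For scale, the closed ring has C7-C8 at 1.50 Å at the product end of the path and N3-C2 at 1.42 Å.

What motion carries the structure over the top? The transition state has a single imaginary frequency of 487i cm-1. In that mode, C7-C8 makes up 54% of the stretching of the two forming bonds in the imaginary mode, and N3-C2 makes up 46% of the stretching of the two forming bonds in the imaginary mode. Along the path the bonds change in one stage.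

Then the electrons, and a word on terms is due: the charges are IAO charges and the bond orders are of Wiberg's kind, in the IAO basis, at B3LYP-D3(BJ)/def2-SVP. Look at the carbon end of partner A: the path opens with C7 with a charge of -0.11 e at the reactant end of the path and then has C7 with a charge of -0.03 e at the transition state. At the terminal nitrogen the pair is N3 with a charge of -0.10 e at the reactant end of the path and N3 with a charge of -0.06 e at the transition state. On the internal alkyne carbon the pair is C8 with a charge of -0.03 e at the reactant end of the path and C8 with a charge of -0.06 e at the transition state.

The bonds that the two molecules bring along come as C7-N6 with a bond order of 1.23, C8-C2 with a bond order of 2.51 and N6-N3 with a bond order of 2.28. For the two new bonds, the bond order of C7-C8 at the transition state, 0.29, and that of N3-C2, 0.33, are about the same. At the transition state, C7-C8 and N3-C2 are about equally far along, with a synchronicity of 0.99 at the transition state. How far have they come, then? C7-C8 has covered 30% of the way to its product bond order at the transition state, and N3-C2 has covered 29% of the way to its product bond order. On average the two forming bonds stand at 29% of their change in bond order. That brings us to the look of the transition state as a whole: the blind forecast that the transition state would be central does not hold: the saddle point is early.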